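`C/[C:2](CC#N)=[S+:3]\[O-:9].C[C:6]#[C:7]Br>>C[C@@:2]1(CC#N)[S:3][O:9][C:7](Br)=[C:6]1C`

`COC/[C:2](C)=[S+:3]/[O-:9].C[C:6]#[C:7]Br>>COC[C@:2]1(C)[S:3][O:9][C:7](Br)=[C:6]1C`

The two reactions shown share their class: either one, taken from left to right as drawn, is a 1,3-dipolar cycloaddition of a sulfine (a thiocarbonyl oxide) to an alkyne.

Same alkyne on the left of both the cyanomethyl member and the methoxymethyl member: a methyl group on C6, a bromine on C7. The other molecule on each left-hand side is a sulfine, with C2 doubly bonded to S3, S3 bonded to O9, a formal plus charge on S3 and a formal minus charge on O9. Each right-hand side is one molecule, built around a five-membered ring that runs C2, S3, O9, C7, C6 and back to C2. That ring has two bonds that the left-hand side lacks: C2-C6 and O9-C7. C2-S3 drops to a single bond. C6-C7 is a triple bond on the left and a double bond on the right. The formal charges on S3 and O9 are gone.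

The one group that is changed sits on C2: a cyanomethyl group in the cyanomethyl member, a methoxymethyl group in the methoxymethyl member. On both sides of each reaction, its methylene carbon is bonded directly to C2, so the group stands on an atom whose bonds change.

A reaction energy is, for both members, the difference between the separate, relaxed molecules of the two sides, left-hand side subtracted from right-hand side; reactants and products keep the structures optimised at B3LYP-D3(BJ)/def2-SVP, at whichever level their energy is computed; the four reaction energies are electronic energies, computed for the gas phase; lower means further towards the negative; at 1.0 kcal/mol or less apart, two reaction energies are too close to call.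

The reaction energies at B3LYP-D3(BJ)/def2-SVP are -62.4 kcal/mol (the cyanomethyl member) and -62.6 kcal/mol (the methoxymethyl member); neither is named as the lower, since 0.2 kcal/mol is too close to call.

For the reaction energy at B3LYP-D3(BJ)/def2-TZVP the calculation returns -45.6 kcal/mol for the cyanomethyl member and -44.4 kcal/mol for the methoxymethyl member; the difference comes to 1.2 kcal/mol, and the lower value belongs to the cyanomethyl member.

The difference, the methoxymethyl member's reaction energy less the cyanomethyl member's, is what a formal exchange would cost or give: the methoxymethyl member's reaction forwards together with the cyanomethyl member's backwards.

As the level changes, the cyanomethyl member's reaction energy shifts by +16.8 kcal/mol, the methoxymethyl member's by +18.2 kcal/mol; the difference was -0.2 kcal/mol and becomes +1.2 kcal/mol: a change of 1.4 kcal/mol.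

The count for this class covers 566 pairs built from 461 reactions: the median sizes are 18.9 kcal/mol for the shift of a reaction energy and 0.6 kcal/mol for the change of a difference; in eight pairs out of ten the change stays at 1.3 kcal/mol or less; 435 pairs can be ranked at B3LYP-D3(BJ)/def2-SVP, and at B3LYP-D3(BJ)/def2-TZVP the ranking is unchanged in 389, reversed in none and lost, as too close, in 46; the pairs counted for the class include this pair.

For one more pair from the class, estimate the difference at B3LYP-D3(BJ)/def2-TZVP by the one at B3LYP-D3(BJ)/def2-SVP; eight times out of ten the two lie within 1.3 kcal/mol; the lower member stays the lower in 389 of 435 pairs that can be ranked; single reaction energies are shifted at least twice as much, 18.9 kcal/mol against 0.6 kcal/mol in the median; what is measured is the change of level, not the error of either level.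

This pair's own difference changes by 1.4 kcal/mol between the two settings, outside the rule's 1.3 kcal/mol; the call is too close at B3LYP-D3(BJ)/def2-SVP; at B3LYP-D3(BJ)/def2-TZVP the lower reaction energy belongs to the cyanomethyl member.

How often such an estimate holds was counted on some computed cases of the class; for further cases it may hold less often.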